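`N(C([C@@H]1CCCN1S(=O)(c1cc(Cl)cc(Cl)c1)=O)=O)[C@@H]1CCCC[C@@H]1[C:9](=[O:1])[O-:7].[CH3:5][Br:3]`

O7-C5 has to be made and C5-Br3 has to be broken in `N(C([C@@H]1CCCN1S(=O)(c1cc(Cl)cc(Cl)c1)=O)=O)[C@@H]1CCCC[C@@H]1[C:9](=[O:1])[O-:7].[CH3:5][Br:3]>>C1[C@H]([C@H](CCC1)[C:9](=[O:1])[O:7][CH3:5])NC(=O)[C@H]1N(S(=O)(c2cc(cc(c2)Cl)Cl)=O)CCC1.[Br-:3]`. What happens here is an SN2 attack on an alkyl halide by a carboxylate.

What surrounds these atoms? C5 is a methyl carbon that carries Br3 and three hydrogens. O7 is one of the two oxygens of the carboxylate on C9, and the drawing puts the negative charge on it. O1 is the other oxygen, drawn with a double bond to C9. In the product the negative charge stands on the bromide, and O7 bears the methyl group of an ester. The carboxylate hangs on a six-membered carbon ring. The next ring carbon carries an amide nitrogen, and the amide carbonyl is attached to a five-membered ring whose nitrogen bears a sulfonyl group with a dichlorophenyl ring.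

How do O7, C5 and Br3 line up at the transition state? The computation finds O7-C5-Br3 at 176° in the transition state.

How long are the two bonds in question there? The optimised structure has 2.03 Å for O7-C5 and 2.38 Å for C5-Br3 at the saddle. For comparison, the calculation also has C5-Br3 of length 1.97 Å at the reactant end and O7-C5 measuring 1.45 Å at the product end of the path.

How far has each bond changed? In what comes next, the charges and the Wiberg bond orders were computed with GFN2-xTB. The reacting pair shows O7-C5 with a bond order of 0.31 in the transition structure and C5-Br3 with a bond order of 0.58.

Does the carboxylate group change beyond O7? The two carbon-oxygen bonds on C9 show C9-O7 with a bond order of 1.42 and O1-C9 with a bond order of 1.56.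

Which partner gives electrons, the substrate with its carboxylate or the bromomethane? The substrate has given up charge at the saddle point, and the bromomethane has taken up charge at the transition state.

All that remains is the height. How large is the barrier? The neural network potential OrbMol v2 supplied energies and structures. Throughout, numbers mean gas-phase free energy (298 K, 1 atm, low modes treated after Grimme), counted from the partners' complex, except where stated. This step has a 14.7 kcal/mol barrier. The barrier belongs to a single starting conformer. The potential approximates ωB97M-V in def2-TZVPD.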